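Notes to self on this step, drawn structures first: `c1c(OC)c(cc(c1)C(N(c1[c:2]cc(-c2ccc(OC3CCN(C)CC3)cc2)cc1N)C[CH:8]=[CH2:7])=O)-c1cc(OC)ccc1>>C1(CCN(C)CC1)Oc1ccc(cc1)-c1cc(c2N(C(c3cc(-c4cc(OC)ccc4)c(OC)cc3)=O)C[C@@H:8]([CH2:7])[c:2]2c1)N`.

C2 is the ring carbon with the open valence, and no hydrogen is drawn on it. One of its ring neighbours carries a hydrogen. The other carries the amide nitrogen, and the next ring carbon along bears the amino group. That same nitrogen holds the acyl group and the allyl chain. In the chain, a methylene joins the nitrogen to C8, which bears one hydrogen and is double-bonded to the terminal methylene carbon C7.

As drawn, the step is a five-membered ring closure by an aryl radical on an allyl group.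

Reading the two sides against each other, C8-C2 forms. C7-C8 becomes single, and on the right C7 is a methylene with the open valence, hanging off the new ring at C8.

Open questions for later me. How far apart are C8 and C2 at the saddle point? How much has the alkene bond stretched there? How large is the barrier, and where does the step finish?

Bond lengths come in here. The alkene carbons sit with a C7-C8 distance of 1.32 Å at the path's start. The forming bond and the alkene bond come out as C8-C2 at 2.28 Å at the saddle point and C7-C8 at 1.35 Å at the saddle point. Both are drawn single on the right, with C8-C2 at 1.52 Å at the path's product end and C7-C8 at 1.48 Å at the end of the path.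

Now the energies: counting starts at the minimum on the reactant side, in gas-phase electronic energy. A neural network potential named OrbMol v2 produced energies and geometries.

How high is the climb? This closure has a 4.8 kcal/mol barrier. And the finish? The calculation assigns the step a -30.0 kcal/mol reaction energy from one end of the path to the other. The barrier is that of a single starting conformer. The potential was fitted to ωB97M-V with def2-TZVPD.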